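What sits on the reacting atoms? In `CC[N:3]=[N+:5]=[N-:6].C/[CH:2]=[CH:8]/OC(F)(F)F>>CC[N:3]1[N:5]=[N:6][C@H:2](C)[C@H:8]1OC(F)(F)F`, an ethyl group stands on N3, a methyl group on C2, and an oxygen bearing the trifluoromethyl group on C8. The drawing asks for two new bonds, N3-C8 and N6-C2, and C8-C2 and N3-N5 each drop to a single bond. The product holds a five-membered ring. The step drawn here, read from left to right, is a 1,3-dipolar cycloaddition of an azide to an alkene.

What should the structures alone lead one to expect? The forecaster reasoned that the oxygen lone pair would polarize the double bond and lower the barrier. It expected the trifluoromethyl group to pull much of that donation away. The methyl on C2 should add a mild cost. The forecaster concluded that the weakened donation would offset that cost, leaving a barrier like that of a plain alkyl azide and a simple alkene. The forecaster reasoned that turning two pi bonds into two sigma bonds should release energy clearly. It expected the partial loss of conjugation at the oxygen to temper that release.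

But what does "the barrier" refer to? A convention has to come before any number. The setting, unless another is named: electronic energy, ωB97M-V/def2-TZVP//B3LYP-D3(BJ)/def2-SVP, the gas phase, with a barrier measured from the separated molecules.

On that footing the calculation finds a barrier of 21.8 kcal/mol in electronic energy above the separated molecules at ωB97M-V/def2-TZVP//B3LYP-D3(BJ)/def2-SVP in the gas phase. The blind forecast of 22.0 kcal/mol for the barrier in electronic energy above the separated molecules at ωB97M-V/def2-TZVP//B3LYP-D3(BJ)/def2-SVP in the gas phase came out 0.2 kcal/mol too high, which counts as a hit.

Is a bare electronic energy enough, though? The first correction brings a barrier of 22.9 kcal/mol in electronic energy with zero-point energy above the separated molecules at ωB97M-V/def2-TZVP//B3LYP-D3(BJ)/def2-SVP in the gas phase. The enthalpy of activation is the heat content of the saddle point over that of the reactants, with zero-point and thermal motion included at constant pressure. For this quantity the step has a barrier of 22.3 kcal/mol in enthalpy above the separated molecules at ωB97M-V/def2-TZVP//B3LYP-D3(BJ)/def2-SVP in the gas phase.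

And free energy? The harmonic treatment yields a barrier of 36.4 kcal/mol in free energy (harmonic, 1 atm) above the separated molecules at ωB97M-V/def2-TZVP//B3LYP-D3(BJ)/def2-SVP in the gas phase. How much hangs on the low modes? Their treatment after Grimme yields a barrier of 36.8 kcal/mol in free energy (low modes after Grimme, 1 atm) above the separated molecules at ωB97M-V/def2-TZVP//B3LYP-D3(BJ)/def2-SVP in the gas phase. What of the standard state? The two treatments give a barrier of 34.5 kcal/mol in free energy (harmonic, 1 M) above the separated molecules at ωB97M-V/def2-TZVP//B3LYP-D3(BJ)/def2-SVP in the gas phase and a barrier of 34.9 kcal/mol in free energy (low modes after Grimme, 1 M) above the separated molecules at ωB97M-V/def2-TZVP//B3LYP-D3(BJ)/def2-SVP in the gas phase.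

From where should the count begin? The two partners also form a complex, and from that zero the step shows a barrier of 25.2 kcal/mol in electronic energy above the complex of the two partners at ωB97M-V/def2-TZVP//B3LYP-D3(BJ)/def2-SVP in the gas phase. The same complex serves for free energy, with a barrier of 27.0 kcal/mol in free energy (low modes after Grimme, 1 atm) above the complex of the two partners at ωB97M-V/def2-TZVP//B3LYP-D3(BJ)/def2-SVP in the gas phase.

How far apart do the two zeros lie? Counted from the complex of the two partners the barrier in electronic energy at B3LYP-D3(BJ)/def2-SVP in the gas phase is 5.8 kcal/mol higher than counted from the separated molecules. One caution: in a basis of this size each partner borrows the other's basis functions once the two are close, which lowers the complex and the transition state by a few kcal/mol against the separated molecules (basis-set superposition).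

Where does the step lead? The step has a reaction energy of -25.4 kcal/mol in electronic energy between the minima at the two ends of the path at B3LYP-D3(BJ)/def2-SVP in the gas phase. The path has a reaction energy of -30.1 kcal/mol in electronic energy between the minima at the two ends of the path at ωB97M-V/def2-TZVP//B3LYP-D3(BJ)/def2-SVP in the gas phase. The two sides have a reaction energy of -36.9 kcal/mol in electronic energy between the separate, relaxed molecules of the two sides at ωB97M-V/def2-TZVP//B3LYP-D3(BJ)/def2-SVP in the gas phase. The blind forecast of -28.0 kcal/mol for the reaction energy in electronic energy between the separate, relaxed molecules of the two sides at ωB97M-V/def2-TZVP//B3LYP-D3(BJ)/def2-SVP in the gas phase came out 8.9 kcal/mol too high.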